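A forecaster working blind could see the drawn structures of this step and the list of bonds that change, and it could see no number of the calculation. The labelled step is `O=[C:8]([CH3:2])[N-:7][O:9][C:3](=O)c1cccc(C(F)(F)F)c1>>O=[C:8]=[N:7][CH3:2].O=[C:3](c1cccc(C(F)(F)F)c1)[O-:9]`. The step drawn here, read from left to right, is a Lossen rearrangement of an O-acyl hydroxamate anion to an isocyanate and a carboxylate ion.

On the left, N7 carries the formal negative charge and stands between the carbonyl carbon C8 and the oxygen O9. C8 also bears the methyl carbon C2, and O9 links N7 to the carbonyl carbon C3. C3 sits on a benzene ring with a trifluoromethyl group in the meta position. On the right stand the isocyanate `[CH3:2][N:7]=[C:8]=O` and the carboxylate ion `O=[C:3]([O-:9])c1cccc(C(F)(F)F)c1`. C2-N7 forms, C2-C8 breaks and N7-O9 breaks, all in the same step, and C8-N7 rises to a double bond.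

The forecaster reasoned that the electron pair on N7 would drive both the departure of O9 and the shift of the methyl group. It reasoned that the trifluoromethyl group should prime the nitrogen-oxygen bond to break, since that group would stabilise the negative charge developing on the leaving oxygens. The forecaster judged the methyl group to be a poor migrator, and it expected that to keep the barrier from being very low. The estimate of the barrier would weigh this migrator against the stabilised leaving group. Cleavage of the nitrogen-oxygen bond was expected to lead at the transition state, with that bond stretched well past its normal length. The bond from C2 to C8 should be less advanced, with C2 bridging between C8 and N7. The forecaster pictured charge transfer to the leaving group as advanced and the methyl shift as partway done, and it concluded that the transition state would be central.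

The energy of the step comes next. Unless something else is named, an energy here is a free energy (low modes after Grimme, 1 M) at ωB97M-V/def2-TZVP on geometries from B3LYP-D3(BJ)/ma-def2-SVP (with p functions on hydrogen) in a conductor-like polarizable continuum model of water, and a barrier is counted from the reactant at its lowest located minimum; the geometries were optimised in that medium too. The climb from the anion comes out as a barrier of 26.3 kcal/mol in free energy (low modes after Grimme, 1 M) above the reactant at its lowest located minimum at ωB97M-V/def2-TZVP//B3LYP-D3(BJ)/ma-def2-SVP (with p functions on hydrogen) in a conductor-like polarizable continuum model of water. The blind forecast of 24.0 kcal/mol for the barrier in free energy (low modes after Grimme, 1 M) above the reactant at its lowest located minimum at ωB97M-V/def2-TZVP//B3LYP-D3(BJ)/ma-def2-SVP (with p functions on hydrogen) in a conductor-like polarizable continuum model of water came out 2.3 kcal/mol too low. For the whole step the calculation gives a -40.7 kcal/mol reaction energy in free energy (low modes after Grimme, 1 M) between the separate, relaxed molecules of the two sides at ωB97M-V/def2-TZVP//B3LYP-D3(BJ)/ma-def2-SVP (with p functions on hydrogen) in a conductor-like polarizable continuum model of water. The saddle point has a single imaginary frequency of 522i cm-1, and along the path the bonds change in one stage.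

Now the geometry, one bond at a time, starting with the bond that the methyl group leaves. The reactant has a C2-C8 distance of 1.52 Å at the reactant end of the path, and the path then reaches a C2-C8 distance of 1.68 Å at the transition state. The forecast of 1.85 Å for C2-C8 came out 0.17 Å too long.

The bond to the leaving oxygen is the second of the two that break. Its values are an N7-O9 distance of 1.47 Å at the reactant end of the path and an N7-O9 distance of 2.16 Å at the transition state. The forecast of 1.95 Å for N7-O9 came out 0.21 Å too short.

The new bond from the methyl carbon to nitrogen shows a C2-N7 distance of 2.04 Å and a C2-N7 distance of 1.43 Å at the product end of the path.

What remains is the look of the saddle point. The bond orders are of Wiberg's kind, in the IAO basis and the charges are IAO charges, at B3LYP-D3(BJ)/ma-def2-SVP (with p functions on hydrogen). The optimised structure has a C2-N7 bond order of 0.32 at the transition state, a C2-C8 bond order of 0.62 and an N7-O9 bond order of 0.24. The two neighbouring bonds carry a C8-N7 bond order of 1.70 and an O9-C3 bond order of 1.38.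

How far has each of the three bonds come? C2-N7 stands at 31% of its change in bond order, and C2-C8 stands at 37% of its change in bond order. N7-O9 stands at 74% of its change in bond order. The motion across the barrier tells a related story: N7-O9 makes up 49% of the stretching of the three forming and breaking bonds in the imaginary mode, and C2-N7 makes up 30% of the stretching of the three forming and breaking bonds in the imaginary mode. On average the three forming and breaking bonds stand at 47% of their change in bond order at the transition state. The blind forecast that the transition state would be central holds: the saddle point is central.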